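The cyano member: `N#C[C:1]([CH:9]=[CH2:6])=[CH2:2].C[N:5]=[O:3]>>C[N:5]1[CH2:6][CH:9]=[C:1](C#N)[CH2:2][O:3]1`. The methyl member: `C[C:1]([CH:9]=[CH2:6])=[CH2:2].C[N:5]=[O:3]>>C[C:1]1=[CH:9][CH2:6][N:5](C)[O:3][CH2:2]1`. The pair shown is made of two reactions of a single class: from left to right as drawn, a hetero-Diels-Alder reaction of a diene with a heterodienophile each time.

Nitrosomethane, with its double bond N5-O3, stands on the left-hand side of both the cyano member and the methyl member, beside a diene whose double bonds are C1-C2 and C6-C9. The right-hand side of each member holds one six-membered ring, closed through the atoms N5, C6, C9, C1, C2 and O3. Two bonds form: C6-N5 and C2-O3. The double bonds of the left-hand side are gone: C1-C2, C6-C9 and N5-O3 each drops to a single bond. C9-C1 rises to a double bond. The one group that is changed is the substituent on C1: a cyano group in the cyano member, a methyl group in the methyl member. On both sides of each reaction, that group sits directly on C1, an atom whose bonds change.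

The reaction energies compared are electronic ones, from the single level B3LYP-D3(BJ)/def2-SVP; two reaction energies within 1.0 kcal/mol of each other are too close to call; otherwise the more negative one is named as the lower; either member's reaction energy is a difference between the separate, relaxed molecules of the two sides: right-hand side less left-hand side; the four numbers rest on the structures optimised in the gas phase. In the gas phase the reaction energy of the cyano member is -38.5 kcal/mol and that of the methyl member -37.2 kcal/mol; the difference comes to 1.3 kcal/mol, and the lower value belongs to the cyano member. The reaction energies in a conductor-like polarizable continuum model of toluene are -37.8 kcal/mol (the cyano member) and -36.4 kcal/mol (the methyl member); the two differ by 1.4 kcal/mol, with the cyano member the lower. Run the methyl member's reaction forwards and the cyano member's backwards, on paper: the energy of that exchange is the methyl member's reaction energy less the cyano member's. As the medium changes, the cyano member's reaction energy shifts by +0.7 kcal/mol, the methyl member's by +0.8 kcal/mol: the difference goes from +1.3 kcal/mol to +1.4 kcal/mol, a change of 0.1 kcal/mol. Within the class (479 counted pairs from 470 reactions), a reaction energy shifts by 1.1 kcal/mol in the median, a difference by 0.3 kcal/mol (sizes only); eight in ten differences change by 0.7 kcal/mol at most; ranking is possible in the gas phase for 337 pairs: in the conductor-like model of toluene the ranking comes out the same in 324, opposite in none, too close to call in 13; this pair was itself counted. If a further pair from the class is to be judged, carry the difference in the gas phase over unchanged; eight times out of ten the difference in the conductor-like model of toluene lies within 0.7 kcal/mol of that; the lower member stays the lower in 324 of 337 pairs that can be ranked; one reaction energy alone shifts by 1.1 kcal/mol in the median, at least double the 0.3 kcal/mol of a difference; the counts compare one setting with the other and give no verdict on the continuum model. Carried over unchanged, this pair's difference would be off by 0.1 kcal/mol, within the 0.7 kcal/mol allowed; the cyano member stays the lower member, in the gas phase and in the conductor-like model of toluene.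

How often such an estimate holds was counted on some computed cases of the class; for further cases it may hold less often.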